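`COC[NH2+:6][BH3-:5].C1CC1[CH:2]=[O:4]>>COC[NH:6][BH2:5].C1CC1[CH2:2][OH:4]`

`COC[NH2+:6][BH3-:5].COC[CH:2]=[O:4]>>COC[NH:6][BH2:5].COC[CH2:2][OH:4]`

As drawn, from left to right, either reaction is a transfer of two hydrogens from an amine borane to a carbonyl group.

The single change between the two reactions lies in the aldehyde: the cyclopropyl member has a cyclopropyl group on the carbonyl carbon C2, and the methoxymethyl member has a methoxymethyl group on that atom. The aldehyde of the cyclopropyl member is cyclopropanecarbaldehyde, and that of the methoxymethyl member is methoxyacetaldehyde. The other reactant is one amine borane in both members. Its boron B5, formally negative, carries three hydrogens, H5 among them, and is bonded to the nitrogen N6, formally positive. N6 carries two hydrogens, H6 among them, and a methoxymethyl substituent of its own. The bond changes are common to both members. H6 passes from N6 to the carbonyl oxygen O4: H6-N6 breaks and H6-O4 forms. H5 passes from B5 to C2: B5-H5 breaks and H5-C2 forms. C2-O4 drops to a single bond. The varied group stands directly on C2, an atom that gains a bond. The products are an alcohol, cyclopropylmethanol in the cyclopropyl member and methoxyethanol in the methoxymethyl member, and one neutral aminoborane, with two hydrogens on B5 and one hydrogen on N6.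

Gaps of 1.0 kcal/mol or less are left uncalled; no structure is optimised anew for either level: the geometries are those of B3LYP-D3(BJ)/def2-SVP; all barriers here are electronic energies in the gas phase; for either member a barrier is the height above the separated molecules. At M06-2X/def2-TZVP, the cyclopropyl member has a barrier of 6.3 kcal/mol and the methoxymethyl member one of 2.7 kcal/mol; the gap is 3.6 kcal/mol, and the lower barrier is the methoxymethyl member's. At ωB97M-V/def2-TZVP one finds a barrier of 8.0 kcal/mol for the cyclopropyl member and of 4.6 kcal/mol for the methoxymethyl member: the two lie 3.4 kcal/mol apart, and the methoxymethyl member has the lower barrier. Between M06-2X/def2-TZVP and ωB97M-V/def2-TZVP the two barriers move by +1.7 kcal/mol (the cyclopropyl member) and +1.9 kcal/mol (the methoxymethyl member); the gap, the methoxymethyl member's barrier less the cyclopropyl member's, goes from -3.6 kcal/mol to -3.4 kcal/mol: a move of 0.2 kcal/mol. Over 85 counted pairs, made of 88 reactions of this class, the median size of a barrier's move is 1.9 kcal/mol, that of a gap's move 0.2 kcal/mol; 0.3 kcal/mol or less holds for eight of ten gaps; where the gap is called at M06-2X/def2-TZVP, in 49 pairs, the order holds at ωB97M-V/def2-TZVP in 48, turns in none and is too close to call in 1; the count holds this pair too. Turning to a further pair of the class, carry the gap over from M06-2X/def2-TZVP to ωB97M-V/def2-TZVP unchanged and allow 0.3 kcal/mol, which covers eight cases of ten; a single barrier is another matter: its median move, 1.9 kcal/mol, is at least twice the gap's, 0.2 kcal/mol; the 0.3 kcal/mol comes from the spread of the gaps' moves and holds nothing of the error of either level. Worked on this pair: a move of 0.2 kcal/mol, within the 0.3 kcal/mol that eight of ten keep; the pair's order holds: the methoxymethyl member has the lower barrier at M06-2X/def2-TZVP and at ωB97M-V/def2-TZVP.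

How often such an estimate holds was counted on some computed cases of the class; for further cases it may hold less often.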